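All that a forecaster had for this step was the drawn structures, the bonds that change, the level and the medium, and no number of the calculation was in view. The step as drawn is `CC[C@H:3]1[C:4](=O)[CH:8]=[C:7]1c1ccccc1>>CC/[CH:3]=[C:7](/c1ccccc1)[CH:8]=[C:4]=O`. As drawn, from left to right, this step is an electrocyclic ring opening of a cyclobutenone to a vinylketene.

The drawn reactant holds a four-membered ring with a carbonyl group and a ring double bond. Its ring atoms run C3, C4, C8, C7 and back to C3. C4 is the carbonyl carbon, C3 carries the ethyl group and a hydrogen, C7 carries the phenyl group, and C8 carries a hydrogen. As drawn, no bond forms and one bond breaks: C4-C3 breaks. C7-C3 rises to a double bond, C4-C8 rises to a double bond, and C8-C7 drops to a single bond. In the open chain C4 is the central carbon of the ketene unit, doubly bonded to both C8 and the oxygen.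

The forecaster reasoned that the cleavage of C4-C3 would drive the whole reorganization, while the pi system would redistribute along C3, C7, C8 and C4. Conjugation in the forming ketene should help to lower the barrier. The phenyl group on C7 should stabilize the developing framework by conjugation. The ethyl group on C3 might offer mild support as the bond stretches. The forecaster thought the carbonyl on C4 the strongest effect, and it reasoned that the pull of the oxygen would make the opening comparatively facile. The forecaster concluded that the barrier should lie somewhat below that of a bare hydrocarbon ring of this size. The forecaster expected C4-C3 at the transition state to be stretched but unsevered, with the ring still partly closed. The forecaster judged the geometry to be roughly midway between the intact ring and the open chain, and it concluded that the position should count as central.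

The calculation takes up these questions in turn. Energies are given in electronic energy at ωB97M-V/def2-TZVP//B3LYP-D3(BJ)/def2-SVP in the gas phase, unless something else is named, and a barrier is counted from the reactant at its lowest located minimum. The path has a single stage. Between the two sides of the step stands a reaction energy in electronic energy between the separate, relaxed molecules of the two sides at ωB97M-V/def2-TZVP//B3LYP-D3(BJ)/def2-SVP in the gas phase that comes to 3.1 kcal/mol. On the medium, going from the gas phase to the SMD (solvation model based on density) continuum model of toluene at B3LYP-D3(BJ)/def2-SVP, in electronic energy, raises the barrier, counted from the reactant at its lowest located minimum, by 1.2 kcal/mol. Next, going from the gas phase to the SMD (solvation model based on density) continuum model of acetonitrile at B3LYP-D3(BJ)/def2-SVP, in electronic energy, raises the barrier, counted from the reactant at its lowest located minimum, by 2.2 kcal/mol. For the functional and basis set, keeping the structures of the saddle point and of the minima on both sides as B3LYP-D3(BJ)/def2-SVP gave them, the barrier in electronic energy above the reactant at its lowest located minimum in the gas phase is 28.5 kcal/mol at B3LYP-D3(BJ)/def2-SVP, 28.2 kcal/mol at B3LYP/6-31G(d), 27.0 kcal/mol at B3LYP-D3(BJ)/def2-TZVP, 33.8 kcal/mol at ωB97X-D/def2-SVP and 31.3 kcal/mol at ωB97M-V/def2-TZVP. The blind forecast of 27.0 kcal/mol for the barrier in electronic energy above the reactant at its lowest located minimum at ωB97M-V/def2-TZVP//B3LYP-D3(BJ)/def2-SVP in the gas phase came out 4.3 kcal/mol too low.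

The geometry comes next, beginning with the one bond that breaks. The optimised structures have C4-C3 at 1.57 Å at the reactant end of the path and C4-C3 at 2.12 Å at the transition state. The forecast of 2.12 Å for C4-C3 came out exactly right, which counts as a hit.

For the electrons along the path, by bond order is meant the Wiberg bond order in the IAO basis, by charge the IAO charge, at B3LYP-D3(BJ)/def2-SVP. The carbonyl carbon has a charge of 0.37 e on C4 at the reactant end of the path and a charge of 0.40 e on C4 at the transition state. Its former partner in the ring has a charge of -0.16 e on C3 at the reactant end of the path and a charge of -0.21 e on C3 at the transition state. The four changing bonds can then be read at the saddle point. The transition state carries a C4-C3 bond order of 0.41, with a C4-C8 bond order of 1.37 beside it. The remaining pair of ring bonds has a C7-C3 bond order of 1.30 and a C8-C7 bond order of 1.32. C4-C3 stands at 59% of its change in bond order. As to the place of the saddle point on the path, the blind forecast that the transition state would be central holds: the saddle point is central.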